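`C[BH-:6](C)[O+:9]=[CH:5]Cc1cccc(C(F)(F)F)c1`

Look for H6-C5 and B6-H6, the bonds to be made and broken, in the reaction as drawn: `C[BH-:6](C)[O+:9]=[CH:5]Cc1cccc(C(F)(F)F)c1>>C[B:6](C)[O:9][CH2:5]Cc1cccc(C(F)(F)F)c1`.

The step drawn here, read from left to right, is a hydride shift from boron to carbon in the Lewis adduct of a borane and a carbonyl compound.

What do you have on the left? One molecule with two formal charges in it. Start at boron: B6 carries two methyl groups and H6, and its fourth bond goes to O9. B6 bears the formal minus charge, and O9 bears the formal plus charge. What is O9 joined to, apart from B6? It has a double bond to C5. And what sits on C5? One hydrogen of its own and a methylene group, which makes the carbonyl part of the adduct an aldehyde. That methylene group leads to a benzene ring, and the ring has a trifluoromethyl group in the meta position to the chain.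

And on the right? Again one molecule, this time with no formal charge on any atom. Which bond is new? H6-C5 forms. Which bond is gone? B6-H6 breaks, and C5-O9 drops to a single bond. What does that leave at each reacting atom? B6 has three bonds, to its two methyl groups and to O9. O9 has two single bonds, one to B6 and one to C5. C5 has four single bonds, to O9, to the former H6, to its own hydrogen and to the methylene group. With two hydrogens on it, C5 is itself a methylene carbon now, and two such carbons link O9 to the ring.

By reaction energy is meant the difference between the reactant and the product, each at its lowest located minimum; one set of geometries, optimised at B3LYP-D3(BJ)/def2-SVP, serves both levels; the comparison is of electronic energies in the gas phase.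

At B3LYP-D3(BJ)/def2-SVP this step's reaction energy is -48.8 kcal/mol; at B3LYP-D3(BJ)/def2-TZVP it is -47.1 kcal/mol: the reaction energy shifts by +1.7 kcal/mol.

Within the class, over 253 counted steps, the same change of level shifts the reaction energy by +1.1 kcal/mol in the median, by +0.3 kcal/mol to +1.5 kcal/mol in eight of ten; among those counted, this step lies over that span.

For a further step in this class, add 1.1 kcal/mol to the value at B3LYP-D3(BJ)/def2-SVP, and the result estimates its reaction energy at B3LYP-D3(BJ)/def2-TZVP, with a margin of 0.8 kcal/mol (how far the span above reaches from its median); the margin tells how well the one level can stand in for the other in this class, not how accurate either is.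

This step by the rule: -48.8 kcal/mol plus 1.1 kcal/mol comes to -47.7 kcal/mol; at B3LYP-D3(BJ)/def2-TZVP the calculation gives -47.1 kcal/mol, a gap of 0.6 kcal/mol, inside the margin; a step beyond the span's end nearer the median can still lie inside the margin, which is the span's longer side.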